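Copy this into your notes before we begin: `[H]/N=[C:3](\[O:5]C)[CH2:7]C.C[C:6]#[N:4]>>C[CH:7]=[C:3]=N.C/[C:6](=[N:4]/[H])[O:5]C`. The forecaster mistook the bond from C7 to H7, which is α to the imidate C=N and so somewhat activated, for an ordinary alkyl one, reluctant to release H7. Now read the drawing with me. What travels? O5 with its methyl group moves from C3 to C6, and H7 moves from C7 to N4. So N4-H7 and C6-O5 form, H7-C7 and O5-C3 break, C7-C3 rises to a double bond, and C6-N4 drops from a triple to a double bond.

What else did the forecaster weigh? The forecaster judged N4 a weak base. It expected the attack of O5 on C6 to pay off only once N4 had begun to take up H7. The forecaster argued that both breaking bonds would be strong. It also argued that the product with the new C7-C3 double bond would be high in energy. From these points it reasoned its way to a figure for the barrier.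

Which way should the saddle point lean? The forecaster reasoned that products less stable than the reactant complex would put the transition state on the product side. It pictured N4-H7 as only slightly stretched against its final value. It pictured C6-O5 as substantially formed.

You have the forecast, so now open the calculation. Who is who? Partner A is `[H]/N=[C:3](/[CH2:7]C)[O:5]C`, which bears H7, C3, O5 and C7, and partner B is `C[C:6]#[N:4]`, which bears N4 and C6. Trace the reacting atoms with your finger: H7, C7, C3, O5, C6 and N4 make a ring of six atoms at the transition state. What kind of path is it? The path runs in one stage.

Take the bond to hydrogen on N4. The optimised structure has N4-H7 measuring 1.13 Å at the transition state, and you can set that beside N4-H7 measuring 1.03 Å at the product end of the path. The blind forecast of 1.30 Å for N4-H7 at the transition state came out 0.17 Å too long. Now the new carbon-oxygen bond, where the same structure has C6-O5 measuring 1.69 Å, to be read against C6-O5 measuring 1.37 Å at the product end of the path. The blind forecast of 1.85 Å for C6-O5 at the transition state came out 0.16 Å too long. And the two bonds that break? In the calculation you start from H7-C7 measuring 1.10 Å at the reactant end of the path and arrive at H7-C7 measuring 1.70 Å at the transition state. The other one runs from O5-C3 measuring 1.36 Å at the reactant end of the path to O5-C3 measuring 1.65 Å at the transition state.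

How far has each bond come? Bond orders are Wiberg bond orders in the IAO basis and charges are IAO charges. For the two bonds that form, N4-H7 stands at 71% of its change in bond order at the transition state, and C6-O5 stands at 53% of its change in bond order. For the two that break, H7-C7 stands at 77% of its change in bond order, and O5-C3 stands at 44% of its change in bond order. On average the four forming and breaking bonds stand at 61% of their change in bond order. On where the saddle point stands along the path: the blind forecast that the transition state would be late holds: this is a late transition state.

Where has the charge gone? Partner A has taken up 0.03 e of charge at the transition state, and partner B has given up 0.03 e of charge at the transition state. Look at the travelling hydrogen too, with a charge of 0.15 e on H7 at the reactant end of the path and a charge of 0.25 e on H7 at the transition state.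

What does all this cost? The level is B3LYP-D3(BJ)/def2-SVP in the gas phase and the energies are given in electronic energy, unless something else is named; a barrier is counted from the complex of the two partners. Bending each partner into its shape at the saddle point has a price, and the electronic distortion energy of partner A at B3LYP-D3(BJ)/def2-SVP in the gas phase, 78.2 kcal/mol, is larger than that of partner B, 17.4 kcal/mol. Brought into contact, the distorted pair shows an electronic interaction energy of -26.9 kcal/mol between the two distorted partners at the transition state at B3LYP-D3(BJ)/def2-SVP in the gas phase. Between the two ends of the path stands a 28.3 kcal/mol reaction energy in electronic energy between the minima at the two ends of the path at B3LYP-D3(BJ)/def2-SVP in the gas phase. And how high is the step itself? The calculation arrives at a barrier in electronic energy above the complex of the two partners at B3LYP-D3(BJ)/def2-SVP in the gas phase that comes to 76.0 kcal/mol. The blind forecast of 47.0 kcal/mol for the barrier in electronic energy above the complex of the two partners at B3LYP-D3(BJ)/def2-SVP in the gas phase came out 29.0 kcal/mol too low.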